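Question: what happens to the bonds in `C[C:9](=O)[N:1](C)/[C:4](C)=[N:7]/c1cccc(C#N)c1>>C[C:9](=O)[N:7](c1cccc(C#N)c1)/[C:4](C)=[N:1]/C`, and how high is the barrier of this step?

Answer: in the reactant the acetyl group, with its carbonyl carbon C9, stands on N1. N1 also carries a methyl group and a single bond to C4, so it has three neighbours and no bond to hydrogen. C4 carries a second methyl group and has a double bond to N7. N7 has two neighbours, C4 and a phenyl ring, and that ring bears a cyano group in the meta position. N7 holds a lone pair, and it is linked to the carbonyl carbon C9 through C4 and N1.

The product has the same skeleton with the two nitrogens exchanged in their roles. The acetyl group now stands on N7, which still bears the ring, and N1 has kept its methyl group and its link to C4. The double bond at C4 now runs to N1. So the acetyl group passes from one nitrogen to the other, and both of these nitrogens are bonded to C4.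

Bond by bond, C9-N7 forms and C9-N1 breaks. N1-C4 rises to a double bond, and C4-N7 drops to a single bond. The carbonyl oxygen stays on C9, each methyl group stays on its atom, and the ring and the cyano group keep all their bonds as drawn. Reactant and product hold the same atoms, and nothing enters or leaves, so the step is an isomerisation.

Energies are electronic, at B3LYP-D3(BJ)/def2-SVP; the barrier is counted from the minimum at the reactant end of the path; each number in a solvent rests on single points at the gas-phase geometries and is set against the gas phase; 0.5 kcal/mol or less counts as about the same. For the transfer of the acetyl group from N1 to N7, the calculation gives a barrier of 29.4 kcal/mol in the gas phase. For acetonitrile, the conductor-like model lowers the barrier by 2.4 kcal/mol; SMD lowers it by 2.4 kcal/mol. For toluene, the conductor-like model lowers the barrier by 1.4 kcal/mol; SMD lowers it by 1.5 kcal/mol. Of the two solvents in the conductor-like model, acetonitrile gives the lower barrier, by 1.0 kcal/mol. Charges are IAO charges. The labelled atoms are the carbonyl carbon C9, the two nitrogens N1 and N7, and the carbon C4 that joins them; C9-N7 forms, C9-N1 breaks, N1-C4 rises to a double bond and C4-N7 drops to a single bond. Signs aside, the labelled atoms bear about as much charge at the transition state as at the reactant end of the path. Take 100 steps computed alike whose labelled atoms bear about as much charge, signs aside, at the transition state: acetonitrile in the conductor-like model lowers the barrier in 48 of them, leaves it about the same in 35 and raises it in 17; this step is among the 48 with the lower barrier; in SMD acetonitrile lowers this step's barrier.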